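What bonds change when this chlorinated diene meets this aldehyde, and how far does the barrier of the step depend on the kind of calculation?

Start with the groups on the reacting atoms, in the step as drawn: `Cl[C:8]([CH:3]=[CH2:4])=[CH2:6].O=C/[CH:9]=[CH:2]/c1ccco1>>O=C[C@@H:9]1[CH2:6][C:8](Cl)=[CH:3][CH2:4][C@H:2]1c1ccco1`. The step drawn here, read from left to right, is a Diels-Alder reaction.

The left-hand molecule is a chlorinated diene. One double bond joins C6 and C8, the other joins C3 and C4, and a single bond links C8 to C3. C6 and C4 are the two methylene ends of the diene. The chlorine sits on C8, an inner carbon of the diene, and C3 bears one hydrogen.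

The right-hand molecule brings one reacting double bond, between C9 and C2. C9 carries an aldehyde group and one hydrogen. C2 carries one hydrogen and a furan ring, attached through the ring carbon next to the oxygen. As drawn, the aldehyde group and the furan ring stand trans across this double bond.

Two bonds form. C4-C2 forms, linking a methylene end to the carbon with the furan ring, and C6-C9 forms, linking the other methylene end to the carbon with the aldehyde group. C3-C8 rises to a double bond. C4-C3, C8-C6 and C2-C9 each drops to a single bond. The saddle point of this step is endo, with the diene s-cis, and there the reacting atoms C2, C4, C3, C8, C6 and C9 form a ring of six atoms.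

The product holds a new six-membered carbon ring. Its ring double bond lies between C3 and C8, with the chlorine on C8; C4 and C6 are now ring methylene groups, C9 bears the aldehyde group and C2 bears the furan ring.

Counted from the separated molecules: electronic energies, gas phase, geometries from B3LYP-D3(BJ)/def2-SVP throughout. 13.3 kcal/mol at B3LYP-D3(BJ)/def2-SVP, 18.0 kcal/mol at B3LYP-D3(BJ)/def2-TZVP: this step's barrier moves by +4.7 kcal/mol between the two. Among the 3,831 steps of its class computed alike the median move is +4.1 kcal/mol; between +3.3 kcal/mol and +5.1 kcal/mol lie eight of ten: this step lies inside that span. For a next step of this class computed alike: add the class's median to the barrier at B3LYP-D3(BJ)/def2-SVP and allow for 1.0 kcal/mol: so near the sum came to the barrier at B3LYP-D3(BJ)/def2-TZVP in eight of ten or more of these steps. On this step itself 13.3 kcal/mol with the median added gives 17.4 kcal/mol, 0.6 kcal/mol from the 18.0 kcal/mol at B3LYP-D3(BJ)/def2-TZVP: within that allowance.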